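`C[C@:5](O)(/[N:9]=[NH+:1]\[CH2-:6])[CH:8]=O`

A: Begin with the ring of five atoms in which the bonds change: C5, N9, N1, C6 and C8. In the reactant `C[C@:5](O)(/[N:9]=[NH+:1]\[CH2-:6])[CH:8]=O` four of them already form a chain, C5 to N9 to N1 to C6. C8, the carbon of the aldehyde group, hangs on C5.

B: And C8 closes the ring only at the saddle point, by touching both ends of that chain?

A: Yes. The product is `C/[C:5](O)=[N:9]\[NH:1][CH2:6][CH:8]=O`. C6-C8 forms and C5-C8 breaks. The aldehyde group moves from one end of the chain to the other, while the methyl and hydroxyl groups stay on C5.

B: What about the formal charges?

A: As drawn, the reactant carries a negative charge on C6 and a positive one on N1. The product is drawn with none. In the same step C5-N9 rises to a double bond and N1-N9 drops to a single bond. N1 keeps its hydrogen throughout.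

B: Then the open questions are plain. How high is the climb? Where on the path does the transition state lie? And do the two bonds to C8 change together or one after the other?

A: Two conventions come before any number. On the bonds, bond orders are Wiberg bond orders in the IAO basis and charges are IAO charges. On the energies, energies are given in electronic energy at B3LYP-D3(BJ)/def2-SVP in the gas phase, unless something else is named, and a barrier is counted from the minimum at the reactant end of the path.

B: Start at the reactant end. Where does C8 stand relative to C6 and C5 there?

A: The calculation gives that at 2% of the stretch of the path in which the bonds change the electronic energy at B3LYP-D3(BJ)/def2-SVP in the gas phase is 7.9 kcal/mol above the minimum at the reactant end of the path, with C6-C8 at 2.46 Å (bond order 0.09), C5-C8 at 1.58 Å (0.88).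

B: Now the top of the path. How high is it?

A: The calculation gives a barrier of 16.9 kcal/mol in electronic energy above the minimum at the reactant end of the path at B3LYP-D3(BJ)/def2-SVP in the gas phase. On the same geometries it gives a barrier of 17.6 kcal/mol in electronic energy above the minimum at the reactant end of the path at ωB97M-V/def2-TZVP//B3LYP-D3(BJ)/def2-SVP in the gas phase.

B: And where does that top lie?

A: According to the calculation, the transition state comes at 40% of the stretch of the path in which the bonds change.

B: How do the two bonds to C8 compare at that place?

A: The bond orders say that at the transition state, C6-C8 is further along than C5-C8.

B: Is there a resting place for the migrating group between its two partners?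

A: The calculation finds that the path runs in one stage.

B: Then look at the product end. What is left between C8 and its old partner C5, and how is C8 held by C6?

A: There the calculation gives that at 96% of the stretch of the path in which the bonds change the electronic energy at B3LYP-D3(BJ)/def2-SVP in the gas phase is -5.9 kcal/mol above the minimum at the reactant end of the path, with C6-C8 at 1.56 Å (bond order 0.93), C5-C8 at 2.32 Å (0.08).

B: That leaves the sequence over the whole path. Which of the two bonds to C8 moves first?

A: By the calculated bond orders, along the path C6-C8 changes before C5-C8.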